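What could the forecaster see, and what not? It had the two structures, the bonds that change, the level and the medium, and the calculation's numbers stayed hidden from it. The step as drawn is `C/[N:3]=[CH:2]/[O:4][c:8]1ccc(-c2cccc(C#N)c2)cn1>>C[N:3]([CH:2]=[O:4])[c:8]1ccc(-c2cccc(C#N)c2)cn1`. The step drawn here, read from left to right, is a Chapman rearrangement. On the left, O4 links the formyl carbon C2 to the pyridine carbon C8, which stands next to the ring nitrogen, and C2 is double-bonded to N3, which bears the methyl group. On the right, N3 bears the methyl group, C2 and C8, and O4 is double-bonded to C2. So C8-N3 forms and C8-O4 breaks, while O4-C2 gains double-bond character and C2-N3 drops to a single bond. The ring also carries a cyanophenyl group.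

Three things have to be known: how high the pass is, how long the two bonds are at its top, and where on the path that top lies. The forecaster pictured N3 attacking C8 as the bond from C8 to O4 stretched. It expected a partly formed tetrahedral carbon at C8. It reasoned that the ring nitrogen and the cyanophenyl group would drain electron density from the ring, and that C8 would then be a much better electrophile than a plain phenyl carbon. The forecaster argued that this would pull the barrier down from the values of unactivated aryl groups. It reasoned that the small angle forced on C2 would still cost energy. From these opposing pulls it guessed a value for the barrier. The forecaster judged that bond making and bond breaking would both have moved on at the saddle point, and that the transition state would be central. It guessed a length for each of the two bonds there, both stretched beyond their equilibrium values.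

Is there a true saddle point to speak of? The optimised structure has a single imaginary frequency of 552i cm-1. The path has a single stage.

How high, then, is the pass? An energy means nothing until its terms are fixed: energies are given in free energy (low modes after Grimme, 1 M) at ωB97M-V/def2-TZVP//B3LYP-D3(BJ)/def2-SVP in the gas phase and a barrier is counted from the minimum at the reactant end of the path, unless something else is named. The calculation arrives at a 38.2 kcal/mol barrier at ωB97M-V/def2-TZVP//B3LYP-D3(BJ)/def2-SVP in the gas phase, in free energy (low modes after Grimme, 1 M), above the minimum at the reactant end of the path. The blind forecast of 33.0 kcal/mol for the barrier in free energy (low modes after Grimme, 1 M) above the minimum at the reactant end of the path at ωB97M-V/def2-TZVP//B3LYP-D3(BJ)/def2-SVP in the gas phase proved 5.2 kcal/mol too low. And where does the path end? Beyond the pass comes a reaction energy of -19.4 kcal/mol at ωB97M-V/def2-TZVP//B3LYP-D3(BJ)/def2-SVP in the gas phase, in free energy (low modes after Grimme, 1 M), between the minima at the two ends of the path.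

What about the geometry at the top? For the forming bond, the optimised structures have C8-N3 at 1.41 Å at the product end of the path and C8-N3 at 1.82 Å at the transition state. The forecast of 1.95 Å for C8-N3 proved 0.13 Å too long, which counts as a hit. For the breaking bond, the calculation has C8-O4 at 1.38 Å at the reactant end of the path and C8-O4 at 1.69 Å at the transition state. The forecast of 1.85 Å for C8-O4 proved 0.16 Å too long.

Lengths are one measure, and electron sharing is a second: bond orders are Wiberg bond orders in the IAO basis and charges are IAO charges, at B3LYP-D3(BJ)/def2-SVP. What does the saddle point hold on that measure? It has C8-N3 with a bond order of 0.50 at the transition state and C8-O4 with a bond order of 0.57. Around the formyl carbon stand O4-C2 with a bond order of 1.30 and C2-N3 with a bond order of 1.60. What does the motion across the top involve? C8-N3 makes up 45% of the stretching of the two forming and breaking bonds in the imaginary mode, and C8-O4 makes up 55% of the stretching of the two forming and breaking bonds in the imaginary mode. Along the path C8-N3 and C8-O4 change together.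

How far along has each bond come? C8-N3 has made 46% of its change in bond order at the transition state, and C8-O4 has made 42% of its change in bond order. On average the two forming and breaking bonds stand at 44% of their change in bond order. Concerning the place of the saddle point on the path, the blind forecast that the transition state would be central holds: the transition state is central.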